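`C/[N+:1]([CH2-:8])=[CH:5]\C#N.CO[CH:9]=[CH2:6]>>CO[C@H:9]1[C@H:5](C#N)[N:1](C)[CH2:8][CH2:6]1`

`C/[N+:1]([CH2-:8])=[CH:5]\C#N.C[CH:9]=[CH2:6]>>C[N:1]1[CH2:8][CH2:6][C@H:9](C)[C@H:5]1C#N`

The pair shown is made of two reactions of a single class: from left to right as drawn, a 1,3-dipolar cycloaddition of an azomethine ylide to an alkene each time.

The methoxy member carries a methoxy group on C9, the methyl member a methyl group there, and that is the one change between the two drawings. On the left-hand side of each reaction stand two separate molecules: the azomethine ylide, with a formal positive charge on N1 and a formal negative charge on C8, and the alkene, with its double bond C9-C6. On the right-hand side stands one molecule, a five-membered ring with one nitrogen in it and no formal charges. In both members the right-hand side has two bonds that the left-hand side lacks: C5-C9 forms, and C8-C6 forms. C9-C6 drops to a single bond. The carbon-nitrogen double bond of the ylide is gone, with a single bond in its place. The changed group sits directly on C9, an atom whose bonds change, on both sides of the reaction. On the left, C9 is an alkene carbon, joined to the group through oxygen in the methoxy member and through the group's carbon in the methyl member. On the right, C9 is a ring carbon bonded to C5 and C6, and it still bears the group.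

Neither the kind of energy nor the level changes: each number is an electronic reaction energy at B3LYP-D3(BJ)/def2-SVP; in the solvent model no structure is relaxed again: reactants and products stand as optimised in the gas phase; for both members the reaction energy is taken between the separate, relaxed molecules of the two sides, right-hand side less left-hand side; reaction energies are ranked with their signs, the more negative being the lower, and not ranked at 1.0 kcal/mol or less apart.

Taken in the gas phase, the reaction energy is -53.0 kcal/mol in the methoxy member's case and -57.7 kcal/mol in the methyl member's, so that the methyl member lies 4.7 kcal/mol lower.

The methoxy member's reaction energy in a conductor-like polarizable continuum model of acetonitrile amounts to -48.3 kcal/mol, the methyl member's to -52.8 kcal/mol: a difference of 4.5 kcal/mol, and the methyl member lies lower.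

The difference, the methyl member's reaction energy less the methoxy member's, is what a formal exchange would cost or give: the methyl member's reaction forwards together with the methoxy member's backwards.

From the gas phase to the conductor-like model of acetonitrile, +4.7 kcal/mol is the shift of the methoxy member's reaction energy and +4.9 kcal/mol that of the methyl member's; the difference was -4.7 kcal/mol and becomes -4.5 kcal/mol: a change of 0.2 kcal/mol.

For 381 pairs from 354 reactions of the class, the median sizes are 4.3 kcal/mol for the shift of a reaction energy and 0.5 kcal/mol for the change of a difference; in eight pairs out of ten the change stays at 1.0 kcal/mol or less; for the 298 pairs that can be ranked in the gas phase, the ranking in the conductor-like model of acetonitrile is the same in 280, reversed in none and too close to call in 18; this pair was itself counted.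

For one more pair from the class, estimate the difference in the conductor-like model of acetonitrile by the one in the gas phase; eight times out of ten the two lie within 1.0 kcal/mol; the lower member stays the lower in 280 of 298 pairs that can be ranked; the 0.5 kcal/mol of a difference compares with 4.3 kcal/mol for a reaction energy on its own: at least double; the 1.0 kcal/mol reflects how the differences scatter, not how accurate the continuum model is.

Carried over unchanged, this pair's difference would be off by 0.2 kcal/mol, within the 1.0 kcal/mol allowed; the ranking is the same both times: the methyl member lies lower in the gas phase and in the conductor-like model of acetonitrile.

How often such an estimate holds was counted on some computed cases of the class; for further cases it may hold less often.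

On the same geometries the more reliable ωB97M-V/def2-TZVP gives gas-phase reaction energies of -61.1 kcal/mol for the methoxy member and -65.2 kcal/mol for the methyl member.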